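A: The forecaster was given the structures and the list of bonds that change, while the numbers of the calculation stayed hidden from it. It had this reaction before it: `[H]/[N:6]=[CH:7]\C[CH2:1][C:5](C)(C(C)O)[CH3:2]>>C1[CH:7]([NH2:6])[CH2:1]1.CC(O)[C:5](C)=[CH2:2]`.

B: Read it for me. What is joined to what?

A: N6 is double-bonded to C7, and one unlabelled methylene links C7 to C1. C1 is bonded to the quaternary carbon C5, which also bears a methyl group, a hydroxyethyl group and the methyl carbon C2, and C2 carries H2.

B: And what has to change?

A: Two bonds form, C7-C1 and N6-H2. Two bonds break, C5-C1 and C2-H2. C5-C2 rises to a double bond, and C7-N6 drops to a single bond. C1, C7 and the methylene between them close a three-membered ring in `NC1CC1`, and `C=C(C)C(C)O` carries the new double bond. At the transition state the reacting atoms form a ring of six atoms.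

B: What did the forecaster make of that?

A: The forecaster reasoned that nothing in this step is activated. It reasoned that C5-C1 is an ordinary alkyl carbon-carbon bond and that H2 comes from an unactivated methyl. It thought that the neutral carbon C7 must become a member of a three-membered ring, and it expected the closing of C7-C1 to add further to the barrier. It judged that the substituents at C5 help only marginally.

B: And the look of the saddle point?

A: The forecaster expected a late transition state. It expected H2 to stand past midway toward N6 and C5-C1 to be substantially broken.

B: Then to the calculation. How high is the climb?

A: Barriers are counted from the minimum at the reactant end of the path; unless something else is named they are given in electronic energy, in the gas phase, at ωB97M-V/def2-TZVP//B3LYP-D3(BJ)/def2-SVP. The calculation finds a 91.3 kcal/mol barrier in electronic energy above the minimum at the reactant end of the path at ωB97M-V/def2-TZVP//B3LYP-D3(BJ)/def2-SVP in the gas phase. The blind forecast of 60.0 kcal/mol for the barrier in electronic energy above the minimum at the reactant end of the path at ωB97M-V/def2-TZVP//B3LYP-D3(BJ)/def2-SVP in the gas phase was 31.3 kcal/mol too low.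

B: And the two ends of the path?

A: The step comes with a reaction energy of 29.7 kcal/mol in electronic energy between the minima at the two ends of the path at ωB97M-V/def2-TZVP//B3LYP-D3(BJ)/def2-SVP in the gas phase.

B: Now the carbon-carbon bond that breaks. How long is C5-C1 at the saddle point?

A: The optimised structure has C5-C1 at 1.55 Å at the reactant end of the path and C5-C1 at 2.33 Å at the transition state. The forecast of 2.15 Å for C5-C1 was 0.18 Å too short.

B: What about the bond that gives up the hydrogen?

A: Here the path offers C2-H2 at 1.10 Å at the reactant end of the path and C2-H2 at 1.46 Å at the transition state. The forecast of 1.40 Å for C2-H2 was 0.06 Å too short, which counts as a hit.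

B: And the two bonds that form?

A: The saddle point has C7-C1 at 2.06 Å and N6-H2 at 1.22 Å. The computed product has C7-C1 at 1.51 Å at the product end of the path and N6-H2 at 1.02 Å.

B: How far has each bond come, counted in bonding rather than in distance?

A: Charges are IAO charges and bond orders are Wiberg bond orders in the IAO basis, at B3LYP-D3(BJ)/def2-SVP. The pair that breaks shows C5-C1 with a bond order of 0.42 at the transition state and C2-H2 with a bond order of 0.37. The pair that forms shows C7-C1 with a bond order of 0.38 and N6-H2 with a bond order of 0.53. The two remaining bonds show C5-C2 with a bond order of 1.37 and C7-N6 with a bond order of 1.48.

B: What charge does the moving hydrogen carry?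

A: The path has H2 with a charge of 0.12 e at the reactant end of the path and H2 with a charge of 0.21 e at the transition state.

B: And as fractions of the whole change?

A: C7-C1 has covered 40% of the way to its product bond order, and N6-H2 has covered 59% of the way to its product bond order. For the pair that breaks, C5-C1 has covered 58% of the way to its product bond order, and C2-H2 has covered 62% of the way to its product bond order. On average the four forming and breaking bonds stand at 55% of their change in bond order.

B: Where on the path does that put the saddle point?

A: The blind forecast that the transition state would be late does not hold: the saddle point is central.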